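What can be read off the drawings before any number is asked for? The enol `[CH2:6]=[CH:7]O` carries a hydroxyl group on C7, and its other alkene carbon, C6, is a plain methylene end. The second molecule, `[H]/N=N\[CH:5]=O`, has a formyl carbon C5 that bears the carbonyl oxygen, the hydrogen H5 and the nitrogen-nitrogen double bond as its neighbour. In the product `[H]/N=N\[C:5](=O)[CH2:6][CH2:7]O` the carbonyl carbon is tied to the methylene carbon, and H5 sits on the carbon that carries the hydroxyl group. Three changes of connectivity must therefore be drawn, along with a change of bond order. C6-C5 forms. C7-H5 forms. C5-H5 breaks. C7-C6 drops to a single bond. The reacting atoms C5, C6, C7 and H5 close a ring of four atoms at the transition state.

What would someone say who had only these drawings? The forecaster reasoned that a hydrogen passed between two carbons within a four-membered arrangement should be costly. It thought that the hydroxyl group would push electron density toward C6, and that the azo group would make C5 electrophilic. The forecaster pictured C6 attacking C5, with H5 expected to slide over to C7 as a hydride afterwards. The forecaster concluded that the carbon-carbon bond would run ahead of the hydrogen transfer, and that the path would show two stages through one saddle point. The forecaster argued that the polar help should keep the saddle point from coming late, while it thought that the hydrogen shift would demand advance of the carbon-carbon bond, so that the transition state was expected in the middle. The barrier it guessed weighed the four-centre cost against that polar help.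

Each of these claims needs a number, and numbers need conventions. On the energies: what follows is electronic energy at B3LYP-D3(BJ)/def2-SVP in the gas phase wherever nothing else is named, with each barrier counted from the complex of the two partners. On the bonds: bond orders are Wiberg bond orders in the IAO basis.

Where do the three bonds stand a quarter of the way in? The thing to look at is the distance between the two carbons against the formyl hydrogen's hold on C5: 25% into the stretch of the path in which the bonds change, the electronic energy at B3LYP-D3(BJ)/def2-SVP in the gas phase stands at 25.4 kcal/mol above the complex of the two partners; C7-H5 is 2.26 Å long (bond order 0.00), C6-C5 is 2.01 Å long (0.31), C5-H5 is 1.12 Å long (0.88).

Does the hydrogen then wait for the carbon-carbon bond? On the sequence: the blind forecast that C6-C5 would change before C5-H5 along the path holds: along the path C6-C5 changes before C5-H5. And is that sequence split into separate phases? On the shape of the path: the forecast that the path would run in two stages does not hold: along the path the bonds change in one stage.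

Where along this stretch does the top of the path lie? The calculation says that the transition state lies at 67% of the stretch of the path in which the bonds change. On its character: the blind forecast that the transition state would be central holds: judged by how far the bond changes have come, the transition state is central.

How high is that top? The calculation gives a 43.9 kcal/mol barrier in electronic energy above the complex of the two partners at B3LYP-D3(BJ)/def2-SVP in the gas phase. A second level on the same geometry gives a 46.0 kcal/mol barrier in electronic energy above the complex of the two partners at ωB97M-V/def2-TZVP//B3LYP-D3(BJ)/def2-SVP in the gas phase. On the height: the blind forecast of 38.0 kcal/mol for the barrier in electronic energy above the complex of the two partners at B3LYP-D3(BJ)/def2-SVP in the gas phase came out 5.9 kcal/mol too low.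

What is left to check is the product end, where H5 is to be looked for at C7 and the new carbon-carbon link at its final length: 97% into the stretch of the path in which the bonds change, the electronic energy at B3LYP-D3(BJ)/def2-SVP in the gas phase stands at 6.4 kcal/mol above the complex of the two partners; C7-H5 is 1.14 Å long (bond order 0.86), C6-C5 is 1.52 Å long (0.96), C5-H5 is 1.81 Å long (0.06).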